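What exactly sits on the atoms that react? The step is drawn as `[cH:2]1[cH:5][cH:9][n:7][n:6][cH:10]1.CC[C:4](C(=O)OC)=[CH2:8]>>CC[C@@:4]1(C(=O)OC)[C@@H:10]2[CH:2]=[CH:5][C@@H:9]([N:7]=[N:6]2)[CH2:8]1`. In the ring, C10 and C9 each carry one hydrogen. C10 is bonded to N6 and C9 to N7, and the two nitrogens are bonded to each other. C2 and C5 are the two ring carbons that link C10 to C9 on the other side. In the alkene, C8 is a bare methylene end, while C4 bears an ethyl group and a methyl ester group.

As drawn, from left to right, this step is a Diels-Alder reaction of an azine with an alkene.

Two bonds form, C9-C8 and C10-C4. C8-C4 drops to a single bond. N7-N6 and C2-C5 are drawn as double bonds in the bicyclic product.

What would someone make of this from the drawing alone? The forecaster reasoned that the ring would give up its aromatic stabilization and that this loss would be the main cost. It reasoned that the two nitrogens would make the ring a poor match for an alkene bearing an ester group. The forecaster expected both costs to show in the barrier. The forecaster reasoned that the open C8 should bond sooner than the substituted C4, so C9-C8 would lead and C10-C4 would lag. The forecaster reasoned that a barrier of that kind would put the transition state near the middle of the path. It expected one transition state and no intermediate.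

Terms first: the level is B3LYP-D3(BJ)/def2-SVP in the gas phase and the energies are given in electronic energy, unless something else is named; a barrier is counted from the complex of the two partners. For the bonds, the bond orders are of Wiberg's kind, in the IAO basis.

Where on the way does the transition state lie? The transition state lies at 51% of the stretch of the path in which the bonds change. And how far apart are C9 and C8 there, or C10 and C4? At 50% of the stretch of the path in which the bonds change the electronic energy at B3LYP-D3(BJ)/def2-SVP in the gas phase is 27.7 kcal/mol above the complex of the two partners, with C9-C8 at 1.99 Å (bond order 0.49), C10-C4 at 2.29 Å (0.32). The blind forecast that the transition state would be central holds: judged by how far the bond changes have come at the transition state, 45% on average (under 40% early, over 60% late), the transition state is central; the per cent of the stretch says where it lies on the way, which is another measure.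

How high is that saddle, then? The calculation gives a barrier in electronic energy above the complex of the two partners at ωB97M-V/def2-TZVP//B3LYP-D3(BJ)/def2-SVP in the gas phase that comes to 28.8 kcal/mol. The figure for the path itself is a barrier in electronic energy above the complex of the two partners at B3LYP-D3(BJ)/def2-SVP in the gas phase that comes to 27.7 kcal/mol. The blind forecast of 29.0 kcal/mol for the barrier in electronic energy above the complex of the two partners at B3LYP-D3(BJ)/def2-SVP in the gas phase came out 1.3 kcal/mol too high, which counts as a hit.

Where along the stretch do C9-C8 and C10-C4 reach the middle of their change? C9-C8 reaches half of its change at 49% of the stretch of the path in which the bonds change; C10-C4 reaches half of its change at 62% of that stretch. As to the sequence, the blind forecast that C9-C8 would change before C10-C4 along the path has the numbers leaning its way: they put C9-C8 ahead, though not by enough on every measure for a firm call.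

And what of C9-C8 and C10-C4 towards the close of the stretch? At 97% of the stretch of the path in which the bonds change the electronic energy at B3LYP-D3(BJ)/def2-SVP in the gas phase is 7.9 kcal/mol above the complex of the two partners, with C9-C8 at 1.58 Å (bond order 0.93), C10-C4 at 1.75 Å (0.82). The point at 97% of that stretch is not the path's end: its energy stands 7.1 kcal/mol above the minimum at the product end of the path. The step carries a reaction energy of 0.8 kcal/mol in electronic energy between the minima at the two ends of the path at B3LYP-D3(BJ)/def2-SVP in the gas phase.

How many stages does the path have? The blind forecast that the path would run in one stage holds: the path has a single stage. B3LYP-D3(BJ)/def2-SVP puts this step's reaction energy too high: on the same geometries ωB97M-V/def2-TZVP gives -6.5 kcal/mol. In electronic energy the step is therefore downhill, not uphill.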